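In `[CH2:5]=[CH:3][CH2:7][O:2][C:6](=[CH2:4])c1ccoc1` the oxygen O2 links two unsaturated arms. On one side stands C6, which carries a furyl ring and is doubly bonded to the methylene end C4. On the other side stands the methylene C7, joined to C3, which is doubly bonded to the methylene end C5. The product `C=CCCC(=O)c1ccoc1` is a ketone with the furyl ring on its carbonyl carbon.

Which bonds must change? C4-C5 forms and O2-C7 breaks. C6-O2 rises to a double bond, and so does C7-C3. C4-C6 drops to a single bond, and so does C3-C5. The reacting atoms form a ring of six atoms at the transition state, and its shape is a boat.

What would one expect for the reaction energy? The forecaster reasoned that the strong carbonyl bond of the product should make the step release energy. It thought that the conjugation of the new ketone with the furan ring would add some stabilisation to the product.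

How high should the climb be? The forecaster assumed that a chair arrangement would be the normal route, and it reasoned that the boat would cost extra through eclipsing and poorer orbital alignment. It thought that the furyl group on the ether carbon would ease the climb somewhat through conjugation with the developing carbonyl.

Now an energy is needed, and with it a convention: what follows is electronic energy at ωB97M-V/def2-TZVP on geometries from B3LYP-D3(BJ)/def2-SVP in the gas phase wherever nothing else is named, with each barrier counted from the reactant at its lowest located minimum.

For the saddle point the calculation gives a 34.3 kcal/mol barrier in electronic energy above the reactant at its lowest located minimum at ωB97M-V/def2-TZVP//B3LYP-D3(BJ)/def2-SVP in the gas phase. On this height, the blind forecast of 32.0 kcal/mol for the barrier in electronic energy above the reactant at its lowest located minimum at ωB97M-V/def2-TZVP//B3LYP-D3(BJ)/def2-SVP in the gas phase lies 2.3 kcal/mol under the calculated value.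

Across the whole step the calculation finds a -20.7 kcal/mol reaction energy in electronic energy between the separate, relaxed molecules of the two sides at ωB97M-V/def2-TZVP//B3LYP-D3(BJ)/def2-SVP in the gas phase. The blind forecast of -20.0 kcal/mol for the reaction energy in electronic energy between the separate, relaxed molecules of the two sides at ωB97M-V/def2-TZVP//B3LYP-D3(BJ)/def2-SVP in the gas phase lies 0.7 kcal/mol over the calculated value and counts as a hit.

From where else can the count start? The same saddle point also has a 33.5 kcal/mol barrier in electronic energy above the minimum at the reactant end of the path at ωB97M-V/def2-TZVP//B3LYP-D3(BJ)/def2-SVP in the gas phase.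

What do other levels make of the same geometries? Side by side, on the geometries optimised at B3LYP-D3(BJ)/def2-SVP, the saddle point's and those of the minima on both sides, the barrier in electronic energy above the reactant at its lowest located minimum in the gas phase comes to 28.9 kcal/mol at B3LYP-D3(BJ)/def2-SVP, 30.2 kcal/mol at B3LYP/6-31G(d), 34.5 kcal/mol at M06-2X/6-311+G(d,p), 32.0 kcal/mol at PBE0-D3(BJ)/def2-SVP and 34.3 kcal/mol at ωB97M-V/def2-TZVP. Against the geometry's own level, in electronic energy in the gas phase, the change from B3LYP-D3(BJ)/def2-SVP to B3LYP/6-31G(d)//B3LYP-D3(BJ)/def2-SVP raises the barrier, counted from the reactant at its lowest located minimum, by 1.3 kcal/mol. For the next one, in electronic energy in the gas phase, the change from B3LYP-D3(BJ)/def2-SVP to PBE0-D3(BJ)/def2-SVP//B3LYP-D3(BJ)/def2-SVP raises the barrier, counted from the reactant at its lowest located minimum, by 3.1 kcal/mol. Finally, in electronic energy in the gas phase, the change from B3LYP-D3(BJ)/def2-SVP to M06-2X/6-311+G(d,p)//B3LYP-D3(BJ)/def2-SVP raises the barrier, counted from the reactant at its lowest located minimum, by 5.5 kcal/mol.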